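Student: People quote "the barrier" of `COC(=O)C[C:6]#[N+:9][C-:5](C)[C:7](C)=[O:3]>>COC(=O)C[c:6]1[n:9][c:5](C)[c:7](C)[o:3]1` as several different numbers; which one is it?

Tutor: The bond to make is C6-O3, between the carbon that carries the ester-bearing methylene and the acetyl oxygen. No bond is drawn as breaking outright, yet the drawing changes elsewhere: C7-O3 drops to a single bond, C5-C7 rises to a double bond, and C6-N9 goes from a drawn triple bond to a ring bond. The formal charges on N9 and C5 are gone from the drawn product. That product is a neutral five-membered ring with two methyl groups and the ester side chain.

As drawn, from left to right, this step is a ring closure of a C-acyl nitrile ylide to an oxazole.

Now your question splits into several. How high does the saddle point stand above the reactant? How far does that number move when the same structures go to other levels of theory, and when a continuum solvent takes the place of empty space? And where does the step end?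

Any number needs a convention behind it, and here it is this: unless something else is named, an energy here is an electronic energy at ωB97M-V/def2-TZVP on geometries from B3LYP-D3(BJ)/def2-SVP in the gas phase and a barrier is counted from the reactant at its lowest located minimum. Counted that way, the calculation finds a 3.0 kcal/mol barrier at ωB97M-V/def2-TZVP//B3LYP-D3(BJ)/def2-SVP in the gas phase, in electronic energy, above the reactant at its lowest located minimum for this step.

That is one number for one saddle point. Now keep the geometries and change only the method that supplies the energy. Keeping the structures of the saddle point and of the minima on both sides as B3LYP-D3(BJ)/def2-SVP gave them, the barrier in electronic energy above the reactant at its lowest located minimum in the gas phase is 4.3 kcal/mol at B3LYP-D3(BJ)/def2-SVP, 4.2 kcal/mol at ωB97X-D/def2-SVP, 4.6 kcal/mol at ωB97X-D/def2-TZVP and 3.0 kcal/mol at ωB97M-V/def2-TZVP.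

Each of those values can also be compared with the value from the level that made the geometries. Set against B3LYP-D3(BJ)/def2-SVP, ωB97X-D/def2-SVP//B3LYP-D3(BJ)/def2-SVP moves the barrier, counted from the reactant at its lowest located minimum, by 0.1 kcal/mol: the two values count as about the same; both barriers are in electronic energy in the gas phase. Likewise, set against B3LYP-D3(BJ)/def2-SVP, ωB97X-D/def2-TZVP//B3LYP-D3(BJ)/def2-SVP moves the barrier, counted from the reactant at its lowest located minimum, by 0.3 kcal/mol: the two values count as about the same; both barriers are in electronic energy in the gas phase.

Last come the continuum solvents, each treated with two models. Take the first solvent. At B3LYP-D3(BJ)/def2-SVP, in electronic energy, a conductor-like polarizable continuum model of acetonitrile in place of the gas phase moves the barrier, counted from the reactant at its lowest located minimum, by 0.5 kcal/mol: the two values count as about the same. The second model of it comes next. At B3LYP-D3(BJ)/def2-SVP, in electronic energy, the SMD (solvation model based on density) continuum model of acetonitrile in place of the gas phase moves the barrier, counted from the reactant at its lowest located minimum, by 0.7 kcal/mol: the two values count as about the same.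

Now the other solvent, in the same order. At B3LYP-D3(BJ)/def2-SVP, in electronic energy, a conductor-like polarizable continuum model of toluene in place of the gas phase moves the barrier, counted from the reactant at its lowest located minimum, by 0.3 kcal/mol: the two values count as about the same. Its second model completes the comparison. At B3LYP-D3(BJ)/def2-SVP, in electronic energy, the SMD (solvation model based on density) continuum model of toluene in place of the gas phase moves the barrier, counted from the reactant at its lowest located minimum, by 0.8 kcal/mol: the two values count as about the same.

So much for the climb; what remains is where the step leads. The step has a -42.8 kcal/mol reaction energy at B3LYP-D3(BJ)/def2-SVP in the gas phase, in electronic energy, between the minima at the two ends of the path. The step shows a -51.6 kcal/mol reaction energy at ωB97M-V/def2-TZVP//B3LYP-D3(BJ)/def2-SVP in the gas phase, in electronic energy, between the minima at the two ends of the path.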